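`C(c1cccc(-c2c3c(n(n2)[C@H]2[CH2:5][N:2]([C:6]([CH3:4])=[O:1])[CH2:3]CC2)ncnc3N)c1)(NCc1ccccc1)=O`

Start with the rings. A pyrazole and a pyrimidine share a bond, and the pyrimidine carries an amino group. A pyrazole carbon holds a benzene ring with a benzyl amide at its meta position, a pyrazole nitrogen is bonded to a carbon of a piperidine ring, and the piperidine nitrogen N2 carries an acetyl group.

`C(c1cccc(-c2c3c(n(n2)[C@H]2[CH2:5][N:2]([C:6]([CH3:4])=[O:1])[CH2:3]CC2)ncnc3N)c1)(NCc1ccccc1)=O`

What moves here? The acetyl group, on the axis C6-N2. No bond forms or breaks: this is a rotation about the bond from carbon to nitrogen of a tertiary amide. Carbon C6 holds O1 and methyl C4, and the ring carbons C3 and C5 flank N2. The neural network potential OrbMol v2 yielded both energies and geometries.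

The forecaster saw the drawing, the kind of step and a note on the starting form, and no number. The forecaster reasoned that the nitrogen lone pair was shared with the carbonyl at the start, which gave C6-N2 partial double character and held the amide planar, and that losing this overlap on rotation accounted for almost all of the barrier. At the transition state the forecaster pictured N2 pyramidalized, with its lone pair roughly in the carbonyl plane and the bond stretched toward a single-bond value. The end states seemed to differ only in which ring methylene, C3 or C5, faced O1 and which faced methyl C4, and the heteroaromatic substituent on the ring carbon beside C5 looked too far away to disturb the overlap, so the forecaster judged the two rotamers about equal in energy. Ring methylenes crowding C4 in the planar form seemed to lift the starting form a little, and the nitrogen was taken for a strong donor. With nothing around the molecule to stabilize the polar planar form, the forecaster settled on a moderate barrier through the more favorable saddle point.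

Now for the calculation. OrbMol v2 mimics ωB97M-V/def2-TZVPD. How tall is the climb? Counting starts at the first minimum, with gas-phase electronic energy. The step crosses a barrier of 16.7 kcal/mol. The path was followed from a single initial conformer. Where does the path end? The end lies at 0.3 kcal/mol against the start, which counts as level.

What happens on the axis? C6-N2 passes from 1.37 Å through 1.44 Å in the transition state to 1.37 Å. On the axis at the transition state the forecaster gave 1.45 Å, which is 0.01 Å too long.

Which atoms swap sides? C3 and C5 trade places: C3 is on the side of O1 in the form it leaves, C5 in the form it reaches. In the form it leaves the dihedral angle O1-C6-N2-C3 is about 0°, at the saddle point 63°, in the form it reaches about 175°. The torsion O1-C6-N2-C5 moves from about 175° in the form it leaves to -65° in the transition structure and to about 5° in the form it reaches. At the transition state C3 and C5 straddle the carbonyl plane and lean toward O1. And what does N2 do? The angle sum at N2 reads about 340° in the transition structure, against 360° in the form it leaves and 360° in the form it reaches. Just one of the two ways over the top was followed.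

What about the other bonds on C6? C6-O1 moves from 1.22 Å in the form it leaves to 1.20 Å at the saddle and to 1.22 Å in the form it reaches; C6-C4 goes from 1.51 Å in the form it leaves to 1.50 Å in the transition state and to 1.51 Å in the form it reaches.

And how did the forecast of the climb fare? On the barrier the forecaster said 15.5 kcal/mol, which is 1.2 kcal/mol too low.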